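Your question was this: what happens to the bonds of this ring ketone, and how high is the way there?

Let us begin at the reactant end of the path, with every bond as drawn, and take the step with its labels on the reacting atoms: `COC(=O)[C:1]1=[C:5](c2ccc([N+](=O)[O-])cc2)[CH2:2][C:4](=[O:8])[CH2:9]1>>COC(=O)[C:1]([C:5](c1ccc([N+](=O)[O-])cc1)=[CH2:2])=[CH2:9].[C-:4]#[O+:8]`. As drawn, from left to right, this step is a cheletropic loss of carbon monoxide from a cyclic ketone to a diene.

Read the left side with care. There is a five-membered ring made of C1, C5, C2, C4 and C9. C4 is the ketone carbon and carries O8. On either side of it lies a methylene group, C2 on one side and C9 on the other. C1 and C5 share the ring's carbon-carbon double bond; C1 bears the methyl ester group and C5 bears the nitrophenyl group.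

Now read the right side. The ring is gone. C4 and O8 stand apart as carbon monoxide, and what remains is an open chain with C2, C5, C1 and C9 in a row.

Comparing the two sides gives the list of changes. C2-C4 breaks, and C9-C4 breaks. C2-C5 rises to a double bond, C1-C9 rises to a double bond, and C5-C1 drops to a single bond. C4-O8 goes from the double bond of the ketone to the triple bond of carbon monoxide.

That leaves several things open. Where along the path does the transition state lie? How high does it stand? Do C2-C4 and C9-C4 change together or one after the other? And how many stages does the path have?

Two conventions come with the numbers. For the heights, barriers are counted from the minimum at the reactant end of the path; unless something else is named they are given in electronic energy, in the gas phase, at B3LYP-D3(BJ)/def2-SVP. For the bonds, the bond orders are of Wiberg's kind, in the IAO basis.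

Now watch C4 and the two ring carbons that hold it. In the calculation, 26% into the stretch of the path in which the bonds change, the electronic energy at B3LYP-D3(BJ)/def2-SVP in the gas phase stands at 36.5 kcal/mol above the minimum at the reactant end of the path; C2-C4 is 1.88 Å long (bond order 0.71), C9-C4 is 1.74 Å long (0.82).

Next we go to the top of the climb. Where is it? The transition state lies at 54% of the stretch of the path in which the bonds change, and judged by how far the bond changes have come, the transition state is central.

How high is that top? The climb comes out as a 53.7 kcal/mol barrier in electronic energy above the minimum at the reactant end of the path at B3LYP-D3(BJ)/def2-SVP in the gas phase, with a 54.7 kcal/mol barrier in electronic energy above the minimum at the reactant end of the path at ωB97M-V/def2-TZVP//B3LYP-D3(BJ)/def2-SVP in the gas phase beside it.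

Back to the two breaking bonds, taken one at a time. C2-C4 is half changed at 45% of the stretch of the path in which the bonds change, and C9-C4 is half changed at 50% of that stretch.

As for the stages, the path runs in one stage.

Then look once more at the same two bonds, on the other side of the transition state. On the computed path, 97% into the stretch of the path in which the bonds change, the electronic energy at B3LYP-D3(BJ)/def2-SVP in the gas phase stands at 39.7 kcal/mol above the minimum at the reactant end of the path; C2-C4 is 2.66 Å long (bond order 0.06), C9-C4 is 2.61 Å long (0.06).

At 97% of that stretch the path is not yet at its end: the energy there lies 11.6 kcal/mol above the minimum at the product end of the path. The calculation gives a reaction energy of 28.1 kcal/mol in electronic energy between the minima at the two ends of the path at B3LYP-D3(BJ)/def2-SVP in the gas phase. B3LYP-D3(BJ)/def2-SVP puts this step's reaction energy too high: on the same geometries ωB97M-V/def2-TZVP gives +23.0 kcal/mol.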